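In the reactant `C/[CH:9]=[C:2](\N)[NH:4][C:6](=O)O`, the alkene carbon C9 bears a methyl group and one hydrogen, and it is doubly bonded to C2. C2 carries a free amino group and the nitrogen N4. N4 holds one hydrogen and the carboxyl carbon C6, which is part of a carbamic acid group with a carbonyl oxygen and a hydroxyl group. In the product `[H]/[N:4]=[C:2](\N)[C@@H:9](C)[C:6](=O)O`, the carboxyl group stands on C9, which has become a stereocentre with four different partners, and N4 keeps its hydrogen as an imine nitrogen.

Reading one drawing against the other gives the changes. The bond N4-C6 breaks, and the bond C6-C9 forms, so the carboxyl group moves from nitrogen to carbon across C2. The bond C2-C9 drops to a single bond, and N4-C2 rises to a double bond. The atoms N4, C2, C9 and C6 take part, and at the saddle point these reacting atoms form a ring of four atoms. The saddle point and the minima on both sides of it were optimised at B3LYP-D3(BJ)/def2-SVP in the gas phase; every other level is a single point on those structures.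

How high is the barrier for such a shift of a carboxyl group, and how does its value depend on the level at which the energy is taken? A convention comes before the energies: unless something else is named, an energy here is an electronic energy at B3LYP-D3(BJ)/def2-SVP in the gas phase, and a barrier is counted from the minimum at the reactant end of the path. For the climb from the reactant minimum to the saddle point, keeping the structures of the saddle point and of the minima on both sides as B3LYP-D3(BJ)/def2-SVP gave them, the barrier in electronic energy above the minimum at the reactant end of the path in the gas phase is 51.9 kcal/mol at B3LYP-D3(BJ)/def2-SVP, 52.0 kcal/mol at M06-2X/def2-TZVP and 50.4 kcal/mol at ωB97M-V/def2-TZVP.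

The second question concerns the energy between the two ends of the path. The geometry's own level yields a reaction energy in electronic energy between the minima at the two ends of the path at B3LYP-D3(BJ)/def2-SVP in the gas phase that comes to -7.5 kcal/mol. The next level in the series has a reaction energy in electronic energy between the minima at the two ends of the path at M06-2X/def2-TZVP//B3LYP-D3(BJ)/def2-SVP in the gas phase that comes to -6.8 kcal/mol. The third level of the series returns a reaction energy in electronic energy between the minima at the two ends of the path at ωB97M-V/def2-TZVP//B3LYP-D3(BJ)/def2-SVP in the gas phase that comes to -8.4 kcal/mol.

There remain the shifts of the barrier against the geometry's own level, taken in the same order. Set against B3LYP-D3(BJ)/def2-SVP, M06-2X/def2-TZVP//B3LYP-D3(BJ)/def2-SVP moves the barrier, counted from the minimum at the reactant end of the path, by 0.1 kcal/mol, which counts as about the same, both in electronic energy in the gas phase. Set against B3LYP-D3(BJ)/def2-SVP, ωB97M-V/def2-TZVP//B3LYP-D3(BJ)/def2-SVP lowers the barrier, counted from the minimum at the reactant end of the path, by 1.5 kcal/mol, both in electronic energy in the gas phase.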